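`Brc1cc[c:1]([N:8]=[N+:4]=[N-:7])[n:3]c1`

A: Start with the reactant as drawn. An azide group sits on C1 through N8, and its chain runs on to N4 and ends at N7. The ring nitrogen N3 stands right next to C1, and a bromine sits on the ring carbon opposite C1. The step, left to right: `Brc1cc[c:1]([N:8]=[N+:4]=[N-:7])[n:3]c1>>Brc1cc[c:1]2[n:8][n:4][n:7][n:3]2c1`

B: And what has the right-hand side got that the left has not?

A: There the six-membered ring shares an edge with a five-membered ring of one carbon and four nitrogens. The bromine stays on its carbon.

B: Which bond is the new one?

A: N3-N7 forms, and that closes the ring. The step drawn here, read from left to right, is an azide-tetrazole ring closure.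

B: Where do the structures for the energies come from?

A: The saddle point and the minima on both sides were optimised at B3LYP-D3(BJ)/def2-SVP. Every other level here is a single point on those geometries.

B: Then the open questions are these. How high is this saddle point, how far does its barrier differ from level to level, and what happens to the energy between the two sides?

A: One convention before any number: what follows is electronic energy at B3LYP-D3(BJ)/def2-SVP in the gas phase wherever nothing else is named, with each barrier counted from the reactant at its lowest located minimum.

B: What does going to B3LYP-D3(BJ)/def2-TZVP do?

A: In electronic energy in the gas phase, the change from B3LYP-D3(BJ)/def2-SVP to B3LYP-D3(BJ)/def2-TZVP//B3LYP-D3(BJ)/def2-SVP moves the barrier, counted from the reactant at its lowest located minimum, by 0.2 kcal/mol, which counts as about the same.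

B: And going to M06-2X/def2-TZVP?

A: In electronic energy in the gas phase, the change from B3LYP-D3(BJ)/def2-SVP to M06-2X/def2-TZVP//B3LYP-D3(BJ)/def2-SVP raises the barrier, counted from the reactant at its lowest located minimum, by 2.8 kcal/mol.

B: Then ωB97X-D/def2-TZVP?

A: In electronic energy in the gas phase, the change from B3LYP-D3(BJ)/def2-SVP to ωB97X-D/def2-TZVP//B3LYP-D3(BJ)/def2-SVP raises the barrier, counted from the reactant at its lowest located minimum, by 1.1 kcal/mol.

B: Those are the shifts. What are the barriers themselves?

A: On the geometries optimised at B3LYP-D3(BJ)/def2-SVP, the saddle point's and those of the minima on both sides, the barrier in electronic energy above the reactant at its lowest located minimum in the gas phase comes to 21.5 kcal/mol at B3LYP-D3(BJ)/def2-SVP, 21.3 kcal/mol at B3LYP-D3(BJ)/def2-TZVP, 24.3 kcal/mol at M06-2X/def2-TZVP and 22.5 kcal/mol at ωB97X-D/def2-TZVP.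

B: Now the two sides of the step. What separates them at each level?

A: The entry for the geometry's own level is a reaction energy in electronic energy between the separate, relaxed molecules of the two sides at B3LYP-D3(BJ)/def2-SVP in the gas phase that comes to 3.2 kcal/mol. Next comes a reaction energy in electronic energy between the separate, relaxed molecules of the two sides at B3LYP-D3(BJ)/def2-TZVP//B3LYP-D3(BJ)/def2-SVP in the gas phase that comes to 3.3 kcal/mol. The third entry is a reaction energy in electronic energy between the separate, relaxed molecules of the two sides at M06-2X/def2-TZVP//B3LYP-D3(BJ)/def2-SVP in the gas phase that comes to -0.2 kcal/mol. The calculation closes with a reaction energy in electronic energy between the separate, relaxed molecules of the two sides at ωB97X-D/def2-TZVP//B3LYP-D3(BJ)/def2-SVP in the gas phase that comes to -1.2 kcal/mol.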